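`C[C:7](=[CH2:8])[C-:1](c1ccc(Br)cc1)[N+:5](C)=[CH2:2]`

What becomes of C2-C8, N5-C2, C1-C7 and C7-C8 in `C[C:7](=[CH2:8])[C-:1](c1ccc(Br)cc1)[N+:5](C)=[CH2:2]>>C[C:7]1=[C:1](c2ccc(Br)cc2)[N:5](C)[CH2:2][CH2:8]1`? As drawn, from left to right, this step is a 1,5-electrocyclisation of a C-vinyl azomethine ylide. Start with the reactant, an open chain attached to one aromatic ring. Which atoms carry the charges? C1 is drawn with the negative charge and N5 with the positive one; these two atoms are bonded to each other, and the molecule as a whole is neutral. C1 bears a phenyl group with bromine in the para position, and it is also bonded to C7. N5 bears a methyl group and is double-bonded to C2, a methylene end. C7 bears a methyl group and is double-bonded to C8, a second methylene end. What do you have to make? C2-C8 forms, and that is the one new bond; no bond breaks. C1-C7 rises to a double bond. N5-C2 drops to a single bond, and C7-C8 drops to a single bond. Now look at the product: you find no formal charge on C1 or N5. Its new ring has five atoms: C1, C7, C8, C2 and N5. The level is B3LYP-D3(BJ)/def2-SVP throughout, and the kind of energy is electronic; every barrier is taken from the reactant at its lowest located minimum; the structures are the gas-phase ones throughout, and a solvent model is laid on them in single-point calculations. For this step a barrier of 11.1 kcal/mol in a conductor-like polarizable continuum model of acetonitrile stands beside one of 10.5 kcal/mol in the SMD (solvation model based on density) continuum model of acetonitrile: the change of model shifts the barrier by -0.6 kcal/mol. In the class as counted, 169 steps, the barrier shifts by a median of -0.5 kcal/mol, in eight of ten steps by -0.6 kcal/mol to -0.3 kcal/mol; this step is one of the counted; it lies at the lower edge of that span. Should a further step of the class come up, the class's rule gives that step's barrier in the SMD model of acetonitrile as the one in the conductor-like model of acetonitrile less 0.5 kcal/mol; the margin on that is 0.2 kcal/mol, the span's greatest distance from the median; the margin speaks of the shift alone and leaves open whether either model is right. Worked through for this step, 11.1 kcal/mol less 0.5 kcal/mol equals 10.6 kcal/mol; computed in the SMD model of acetonitrile, the barrier is 10.5 kcal/mol, so that 0.1 kcal/mol lies between the two, inside the margin; without the 0.5 kcal/mol of the rule the gap is 0.6 kcal/mol.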